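The forecaster saw the structures, the bonds that change, the level, the medium and the question asked, and it saw no number of the calculation. The reaction as drawn is `c1coc(/[CH:2]=[CH:4]/[CH:8]=[CH2:3])c1.O=C[C:7](F)=[CH2:5]>>O=C[C@@:7]1(F)[CH2:3][CH:8]=[CH:4][C@H:2](c2ccco2)[CH2:5]1`. The step drawn here, read from left to right, is a Diels-Alder reaction. Partner A is `[CH2:3]=[CH:8]/[CH:4]=[CH:2]/c1ccco1`, which bears C2, C3, C4 and C8, and partner B is `[CH2:5]=[C:7](F)C=O`, which bears C5 and C7. Partner A carries a furyl ring on C2 and ends in a bare methylene at C3. Partner B carries fluorine and a formyl group on C7, and its other end, C5, is a bare methylene. The bonds C3-C7 and C2-C5 form and close a ring of six carbons. C8-C4 rises to a double bond, while C3-C8, C4-C2 and C7-C5 each drop to a single bond.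

From the structures one would expect the furyl group on C2 to act as a donor and raise the reactivity of partner A. The forecaster reasoned that the formyl group on C7 should pull electron density out of partner B. The fluorine on C7 was thought to offset this activation slightly. The forecaster concluded that the pairing would be electronically matched, and it reasoned that the barrier would reflect this balance. The forecaster expected the two partial bonds to be uneven. The forecaster reasoned that C2-C5 would be the more developed bond because C5 would be the most accessible and most electron-poor carbon. The forecaster expected C3-C7 to lag because it would have to reach the substituted C7. The forecaster pictured partner A as only partly flattened and the new internal double bond as only partly formed. It concluded that the transition state would lie in the central region of the path.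

What does the calculation give for the exo path? The path runs in one stage, and its saddle point has a single imaginary frequency of 474i cm-1. How high is the climb? Energies are given in electronic energy at ωB97M-V/def2-TZVP//B3LYP-D3(BJ)/def2-SVP in the gas phase and a barrier is counted from the separated molecules, unless something else is named. In the calculation, on the geometries optimised at B3LYP-D3(BJ)/def2-SVP, the saddle point's and those of the minima on both sides, the barrier in electronic energy above the separated molecules in the gas phase comes to 13.4 kcal/mol at B3LYP-D3(BJ)/def2-SVP, 12.9 kcal/mol at B3LYP-D3(BJ)/6-31G(d), 15.9 kcal/mol at M06-2X/6-311+G(d,p), 15.2 kcal/mol at M06-2X/6-31G(d) and 18.6 kcal/mol at ωB97M-V/def2-TZVP. The blind forecast of 18.5 kcal/mol for the barrier in electronic energy above the separated molecules at ωB97M-V/def2-TZVP//B3LYP-D3(BJ)/def2-SVP in the gas phase came out 0.1 kcal/mol too low, which counts as a hit. Across the step the calculation gives a -43.4 kcal/mol reaction energy in electronic energy between the separate, relaxed molecules of the two sides at ωB97M-V/def2-TZVP//B3LYP-D3(BJ)/def2-SVP in the gas phase.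

The climb can also be divided between the two partners and their contact. Split in this way, the 20.8 kcal/mol of electronic energy to distort partner A, the 10.8 kcal/mol of electronic energy to distort partner B and the electronic interaction energy of -18.2 kcal/mol between them add up to the barrier of 13.4 kcal/mol in electronic energy above the separated molecules at B3LYP-D3(BJ)/def2-SVP in the gas phase. Among the frontier orbitals stand the HOMO of partner A at -5.5 eV at B3LYP-D3(BJ)/def2-SVP and the LUMO of partner B at -2.3 eV at B3LYP-D3(BJ)/def2-SVP. Of the two possible pairings, the gap from the HOMO of partner B to the LUMO of partner A at B3LYP-D3(BJ)/def2-SVP, 6.0 eV, is larger than the gap from the HOMO of partner A to the LUMO of partner B at B3LYP-D3(BJ)/def2-SVP, 3.2 eV.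

The next question is the geometry of the saddle point. The optimised structure has C2-C5 at 2.15 Å at the transition state. Concerning this bond, the forecast of 2.20 Å for C2-C5 came out 0.05 Å too long, which counts as a hit. The second forming bond appears with C3-C7 at 2.31 Å. The forecast of 2.35 Å for C3-C7 came out 0.04 Å too long, which counts as a hit. The finished bonds stand with C2-C5 at 1.56 Å at the product end of the path and C3-C7 at 1.54 Å.

Bond orders describe the same structure in electronic terms. Charges are IAO charges and bond orders are Wiberg bond orders in the IAO basis, at B3LYP-D3(BJ)/def2-SVP. The forming bonds carry C2-C5 with a bond order of 0.41 at the transition state and C3-C7 with a bond order of 0.30. The carbon chain of partner A shows C8-C4 with a bond order of 1.43, C3-C8 with a bond order of 1.48 and C4-C2 with a bond order of 1.37. Partner B shows C7-C5 with a bond order of 1.40. Between the two molecules, partner A has given up 0.10 e of charge at the transition state, and partner B has taken up 0.10 e of charge at the transition state.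

How far along the path does this structure stand? C2-C5 stands at 42% of its change in bond order at the transition state, and C3-C7 stands at 31% of its change in bond order. The two forming bonds have made 36% of their change in bond order on average, with a synchronicity of 0.84 at the transition state. The blind forecast that the transition state would be central does not hold: this is an early transition state.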